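The labels in `COC(=O)[C:2]1=[CH:6][C@H:1]2[C@H](NC(C)=O)C[C@@H:4]1[O:7][C:3]2=O>>COC(=O)[C:2]1=[CH:4]C[C@@H](NC(C)=O)[CH:1]=[CH:6]1.O=[C:3]=[O:7]` name the bonds that have to be made and broken. As drawn, from left to right, this step is a retro-Diels-Alder loss of carbon dioxide from the bicyclic adduct of a 2-pyrone and an alkene. Two bonds break, C1-C3 and C4-O7. Both belong to one bridge of `COC(=O)[C:2]1=[CH:6][C@@H:1]2[C:3](=O)[O:7][C@H:4]1C[C@H]2NC(C)=O`, the lactone link in which C3 carries a carbonyl oxygen and a single bond to the ring oxygen O7. C1 and C4 are the bridgehead carbons, and each bears one hydrogen. C1 is bonded to C3, to C6 and to the ring carbon that carries the acetamido group. C4 is bonded to O7, to C2 and to a ring methylene group, which links it to that same acetamido-bearing carbon. C6 and C2 form the alkene bridge: they share a double bond, C6 bears one hydrogen, and C2 bears the methyl ester group. Leaving the lactone link aside, the carbon atoms C1, C6, C2, C4 and the two others make up a six-membered ring. The remaining changes lie between atoms already bonded. In that ring C1-C6 rises to a double bond, C2-C4 rises to a double bond and C6-C2 drops to a single bond. The new conjugated diene of `COC(=O)[C:2]1=[CH:4]C[C@@H](NC(C)=O)[CH:1]=[CH:6]1` runs from C1 through C6 and C2 to C4, with the ester on C2, and C1 and C4 each bear one hydrogen and one ring neighbour outside the diene. O7-C3 rises to a double bond, and C3 with its two oxygens departs as `O=C=O`. One level throughout, B3LYP-D3(BJ)/def2-SVP, geometries and harmonic frequencies included; 298.15 K, an ideal gas at 1 atm; in this class one molecule passes through the saddle point; each barrier is taken from the reactant at its lowest located minimum. To the electronic barrier are added the changes in zero-point energy and thermal enthalpy and the entropy term, which is minus the temperature times the change in entropy. This step's barrier: 30.3 kcal/mol in electronic energy, 27.6 kcal/mol in free energy; the correction is -2.7 kcal/mol. -0.4 kcal/mol is the entropy term by itself: translation and nearly all rotation of the single molecule carry through to the saddle point unchanged. Four in five of 244 counted steps of the class show a correction from -3.5 kcal/mol to -2.6 kcal/mol, median -3.0 kcal/mol; this step's correction lies inside that range. Taking 3.0 kcal/mol off the electronic barrier of each of these steps gave the one in free energy to within 0.5 kcal/mol in at least four cases in five: the margin to keep. On this step the rule predicts 27.3 kcal/mol, the calculation finds 27.6 kcal/mol, 0.3 kcal/mol away, inside the margin.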